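`C[N+:7](C)([O-:4])[CH2:2]/[CH:1]=[CH:8]/C1CC1>>C[N:7](C)[O:4][C@@H:8](C1CC1)[CH:1]=[CH2:2]`

`C[N+:7](C)([O-:4])[CH2:2]/[CH:1]=[CH:8]/C(F)F>>C[N:7](C)[O:4][C@H:8](C(F)F)[CH:1]=[CH2:2]`

The two reactions drawn here belong to one class: read from left to right, each is a [2,3]-Meisenheimer rearrangement of an allylic amine oxide.

The core is the same in the cyclopropyl member and the difluoromethyl member. N7 has a positive formal charge and carries two methyl groups and O4, which has a negative formal charge. N7 also holds an allyl chain through its methylene carbon C2; C2 is joined to C1, and C1 is joined by a double bond to C8. In both reactions, C8-O4 forms and C2-N7 breaks. C8-C1 drops to a single bond and C1-C2 rises to a double bond. The one group that differs stands on C8: in the cyclopropyl member it is a three-membered carbon ring, and in the difluoromethyl member it is a carbon bearing two fluorines and one hydrogen. C8 is an atom that gains a bond, and the changed group sits directly on it. The products carry no formal charges. In each, N7 keeps its two methyl groups and is bonded to O4. C8 carries O4, a hydrogen, the changed group and a terminal vinyl group made up of C1 and C2.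

Which barrier is the lower is said only for gaps over 1.0 kcal/mol; a barrier means, for both members, the height above the reactant at its lowest located minimum; the geometries come from B3LYP-D3(BJ)/def2-SVP for both levels; all barriers here are electronic energies in the gas phase.

At B3LYP-D3(BJ)/def2-SVP one finds a barrier of 9.9 kcal/mol for the cyclopropyl member and of 8.6 kcal/mol for the difluoromethyl member: the two lie 1.3 kcal/mol apart, and the difluoromethyl member has the lower barrier.

At ωB97M-V/def2-TZVP, the cyclopropyl member has a barrier of 20.1 kcal/mol and the difluoromethyl member one of 19.4 kcal/mol; at 0.7 kcal/mol apart the two are too close to call.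

Set against B3LYP-D3(BJ)/def2-SVP, ωB97M-V/def2-TZVP moves the cyclopropyl member's barrier by +10.2 kcal/mol and the difluoromethyl member's by +10.8 kcal/mol: the gap (the difluoromethyl member's barrier less the cyclopropyl member's) goes from -1.3 kcal/mol to -0.7 kcal/mol and so moves by 0.6 kcal/mol.

Across 196 counted pairs of 103 reactions in this class, a single barrier moves by a median of 10.5 kcal/mol, the gap of a pair by a median of 1.1 kcal/mol, signs left aside; eight of ten gaps stay within 2.6 kcal/mol; of the 110 pairs with a called gap at B3LYP-D3(BJ)/def2-SVP the order is the same at ωB97M-V/def2-TZVP for 96, the other way round for none and too close to call for 14; the class's count takes in this pair too.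

Should a further pair of this class come up, take the gap at B3LYP-D3(BJ)/def2-SVP as the estimate of the gap at ωB97M-V/def2-TZVP, usually to within 2.6 kcal/mol; against a gap's 1.1 kcal/mol, a barrier's own median move is 10.5 kcal/mol: twice as much or more; how true either level is lies outside these numbers.

With 0.6 kcal/mol, the move of this pair's gap lies within the allowance of 2.6 kcal/mol; the pair's order, called at B3LYP-D3(BJ)/def2-SVP, comes too close to call at ωB97M-V/def2-TZVP.

How often such an estimate holds was counted on some computed cases of the class; for further cases it may hold less often.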